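Which groups stand on the reacting atoms and next to them? The step as drawn is `C[C:8](/[CH:7]=[C:5](/c1cccc(C#N)c1)[CH:9]=[CH2:6])=[C:1]=O>>C[C:8]1=[CH:7][C:5](c2cccc(C#N)c2)=[CH:9][CH2:6][C:1]1=O`.

The step drawn here, read from left to right, is a six-electron ring closure of a dienylketene to a cyclohexa-2,4-dienone.

What is the molecule on the left? It is an open chain running C1, C8, C7, C5, C9, C6. C1 is the ketene carbon, doubly bonded to oxygen and to C8. C8 carries a methyl group and has a single bond to C7. C7 bears one hydrogen and is doubly bonded to C5. C5 carries a phenyl ring with a cyano group in the meta position, and a single bond joins it to C9. C9 bears one hydrogen and is doubly bonded to C6, the methylene end of the chain. The two atoms that meet are thus the ketene carbon, with oxygen as its only substituent, and this methylene end.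

What is the molecule on the right? It is a ketone with a six-membered carbon ring. C1 is the carbonyl carbon, flanked by C8 and C6. The methyl group stands on C8, next to the carbonyl carbon, and the cyanophenyl group stands on C5, across the ring from C1.

Which bonds change? C1-C6 is the one new bond, and it closes the ring. No bond is drawn as broken. C1-C8, C7-C5 and C9-C6 each drop to a single bond. C8-C7 and C5-C9 each rise to a double bond.

One set of geometries, optimised at B3LYP-D3(BJ)/def2-SVP, serves both levels; a reaction energy is the difference between the minima at the two ends of the path; all energies are electronic energies in the gas phase. From B3LYP-D3(BJ)/def2-SVP to B3LYP-D3(BJ)/def2-TZVP this step's reaction energy goes from -32.7 kcal/mol to -29.8 kcal/mol; that is a shift of +2.9 kcal/mol. Among the 67 steps counted for this class, the shift has its median at +2.7 kcal/mol; +2.2 kcal/mol to +3.1 kcal/mol holds eight of ten; among those counted, this step lies inside that span. For a further step of this class, the class's rule gives its reaction energy at B3LYP-D3(BJ)/def2-TZVP as the one at B3LYP-D3(BJ)/def2-SVP plus 2.7 kcal/mol, usually to within 0.5 kcal/mol, that span's farthest reach from its median; it is the shift's spread that the margin measures: how near either level comes to the true value is another matter. On this step: -32.7 kcal/mol plus 2.7 kcal/mol gives -30.0 kcal/mol; the calculation at B3LYP-D3(BJ)/def2-TZVP has -29.8 kcal/mol; the difference, 0.2 kcal/mol, is inside the margin.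

How often such an estimate holds was counted on some computed cases of the class; for further cases it may hold less often.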